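`[BH3-:6][NH3+:9].CC(C)[C:1](C1CC1)=[O:7]>>[BH2:6][NH2:9].CC(C)[C@@H:1](C1CC1)[OH:7]`

`[BH3-:6][NH3+:9].C1COC([C:1](C2CC2)=[O:7])O1>>[BH2:6][NH2:9].C1COC([C@@H:1](C2CC2)[OH:7])O1`

One class holds both reactions shown: taken from left to right as drawn, either one is a transfer of two hydrogens from an amine borane to a carbonyl group.

The single change between the two structures is the group on C1: the isopropyl member has an isopropyl group there, and the 1,3-dioxolan-2-yl member has a 1,3-dioxolan-2-yl group, a five-membered ring with two oxygens, bonded to C1 through the ring carbon between those oxygens. On the left-hand side of each reaction stand two separate molecules. One is the amine borane, with H6 on B6 and H9 on N9; the other is a ketone whose carbonyl carbon C1 carries the varied group and a cyclopropyl ring, with O7 double-bonded to C1. On the right-hand side stand two molecules again: the B6-N9 unit without H6 and H9, and a secondary alcohol in which C1 bears the former H6 and O7 bears the former H9. In both members, H6-C1 and H9-O7 are new bonds, B6-H6 and H9-N9 are lost, and C1-O7 drops to a single bond. The formal charges of the left-hand side on B6 and N9 are absent on the right-hand side. On each side, the varied group sits directly on C1, an atom whose bonds change, and its own atoms take part in none of the changed bonds.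

Neither the kind of energy nor the medium changes: each number is an electronic reaction energy in the gas phase; a difference of 1.0 kcal/mol or less is too close to call; above that, the lower reaction energy is the more negative or less positive one; for both members the reaction energy is taken between the separate, relaxed molecules of the two sides, right-hand side less left-hand side; at neither level is a structure relaxed again: reactants and products stand as optimised at B3LYP-D3(BJ)/def2-SVP.

The reaction energies at M06-2X/def2-TZVP are -18.3 kcal/mol (the isopropyl member) and -25.2 kcal/mol (the 1,3-dioxolan-2-yl member), so that the 1,3-dioxolan-2-yl member lies 6.9 kcal/mol lower.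

The isopropyl member's reaction energy at ωB97M-V/def2-TZVP amounts to -16.1 kcal/mol, the 1,3-dioxolan-2-yl member's to -22.8 kcal/mol; the two differ by 6.7 kcal/mol, with the 1,3-dioxolan-2-yl member the lower.

The difference, the 1,3-dioxolan-2-yl member's reaction energy less the isopropyl member's, is itself a reaction energy: that of a formal exchange, the 1,3-dioxolan-2-yl member's reaction run forwards and the isopropyl member's run backwards.

On going from M06-2X/def2-TZVP to ωB97M-V/def2-TZVP the reaction energy of the isopropyl member shifts by +2.2 kcal/mol, the one of the 1,3-dioxolan-2-yl member by +2.4 kcal/mol; with its sign, the difference is -6.9 kcal/mol before and -6.7 kcal/mol after the change, 0.2 kcal/mol apart.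

Within the class (271 counted pairs from 249 reactions), a reaction energy shifts by 2.3 kcal/mol in the median, a difference by 0.1 kcal/mol (sizes only); eight in ten differences change by 0.3 kcal/mol at most; a lower member is named at M06-2X/def2-TZVP in 196 pairs; at ωB97M-V/def2-TZVP that member stays lower in 191, gives way in none, and the call is too close in 5; that count includes this pair.

Given a further pair from this class, take the difference at ωB97M-V/def2-TZVP to be its value at M06-2X/def2-TZVP: within 0.3 kcal/mol of that value eight times out of ten; in 191 of the 196 ranked pairs the lower member stays the same; the 0.1 kcal/mol of a difference compares with 2.3 kcal/mol for a reaction energy on its own: at least double; the 0.3 kcal/mol reflects how the differences scatter, not how accurate either level is.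

Carried over unchanged, this pair's difference would be off by 0.2 kcal/mol, within the 0.3 kcal/mol allowed; at M06-2X/def2-TZVP as at ωB97M-V/def2-TZVP, the lower reaction energy belongs to the 1,3-dioxolan-2-yl member.

How often such an estimate holds was counted on some computed cases of the class; for further cases it may hold less often.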